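`C[N+:8](=[CH2:2])[N-:1]C(=O)C(F)(F)F.CN(C)C(=O)[C:4]#[CH:5]`

The bonds to account for are C2-C4 and N1-C5, both new, and the reaction that calls for them is drawn as `C[N+:8](=[CH2:2])[N-:1]C(=O)C(F)(F)F.CN(C)C(=O)[C:4]#[CH:5]>>CN(C)C(=O)[C:4]1=[CH:5][N:1](C(=O)C(F)(F)F)[N:8](C)[CH2:2]1`. The step drawn here, read from left to right, is a 1,3-dipolar cycloaddition of an azomethine imine to an alkyne.

What are the two molecules on the left? One is the azomethine imine `[CH2:2]=[N+:8](C)[N-:1]C(=O)C(F)(F)F`, which has no net charge but carries two formal charges. N8 bears the positive charge and a methyl group, and a double bond joins it to the methylene carbon C2. N1 bears the negative charge and a trifluoroacetyl group, and a single bond joins it to N8. The other is the alkyne `[CH:5]#[C:4]C(=O)N(C)C`, with a triple bond between C4 and C5. C4 bears the carbonyl carbon of a dimethylamide group, and C5 bears one hydrogen.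

What stands on the right? A single molecule, `CN(C)C(=O)[C:4]1=[CH:5][N:1](C(=O)C(F)(F)F)[N:8](C)[CH2:2]1`, which has no formal charges. Its five-membered ring runs from N1 through N8, C2 and C4 to C5, and C5 closes back onto N1.

Which bonds are new, and which are gone? C2-C4 forms and joins the methylene carbon to the alkyne carbon that bears the amide. N1-C5 forms and joins the acylated nitrogen to the alkyne carbon that bears the hydrogen. No bonded pair of atoms comes apart entirely. C2-N8 drops to a single bond. C4-C5, triple on the left, is a double bond on the right, and it is the one double bond of the ring.

The geometries come from B3LYP-D3(BJ)/def2-SVP and stay the same at both levels; the energies are electronic, in the gas phase; by reaction energy is meant the difference between the separate, relaxed molecules of the two sides. This step's reaction energy reads -63.3 kcal/mol at B3LYP-D3(BJ)/def2-SVP and -54.2 kcal/mol at B3LYP-D3(BJ)/def2-TZVP; the shift is +9.1 kcal/mol. Among the 448 steps counted for this class, the median shift is +9.2 kcal/mol, with eight of ten between +8.2 kcal/mol and +10.2 kcal/mol; among those counted, this step lies inside that span. Given a further step of the class, add 9.2 kcal/mol to the value at B3LYP-D3(BJ)/def2-SVP, and the result estimates that step's reaction energy at B3LYP-D3(BJ)/def2-TZVP, usually to within 1.0 kcal/mol, that span's farthest reach from its median; it is the shift's spread that the margin measures: how near either level comes to the true value is another matter. Applied to this step, the rule turns -63.3 kcal/mol into -54.1 kcal/mol (plus 9.2 kcal/mol), against -54.2 kcal/mol at B3LYP-D3(BJ)/def2-TZVP, 0.1 kcal/mol away, inside the margin; taken over unchanged, the value at B3LYP-D3(BJ)/def2-SVP would lie 9.1 kcal/mol from the one at B3LYP-D3(BJ)/def2-TZVP.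

How often such an estimate holds was counted on some computed cases of the class; for further cases it may hold less often.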